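Two small molecules meet here. One is `[CH2:2]=[C:1]=N`, in which C1 sits between a terminal nitrogen and the methylene carbon C2, joined to each by a double bond. The other is `[CH3:8][NH:9]C=O`, in which N9 carries a formyl group, the hydrogen H9 and the methyl carbon C8, and H8 is one of the hydrogens on C8.

What has to happen can be read off the products `[H]/N=[CH:1]\[CH3:2]` and `[CH2:8]=[N:9]C=O`. C2-H8 forms and C1-H9 forms. H8-C8 breaks and H9-N9 breaks. C2-C1 drops to a single bond, and C8-N9 rises to a double bond. The reacting atoms C1, H9, N9, C8, H8 and C2 close a ring of six atoms at the transition state.

Which hydrogen would move first? The forecaster reasoned that H9 should be the more mobile one, since it sits on an electronegative atom whose lone pair is already shared with the carbonyl group. It reasoned that the central carbon of the cumulated partner should readily take up a new bond. The forecaster thought that the methyl hydrogen would be released only once nitrogen had partly given up H9. From this it expected the loss of H9 from N9 to come before the new bond at C1, and it expected a path with one saddle point but two stages. The saddle point was expected to be central in geometry. The forecaster argued that the climb should be costly, because a strong bond between carbon and hydrogen would have to break and the amide's delocalisation would have to be given up.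

Some conventions are needed for following the path. For the energies, the level is B3LYP-D3(BJ)/def2-SVP in the gas phase and the energies are given in electronic energy, unless something else is named; a barrier is counted from the complex of the two partners. For the bonds, the bond orders are of Wiberg's kind, in the IAO basis and the charges are IAO charges.

Where is the top of the path, and how do the four bonds to hydrogen stand there? In the calculation, the transition state lies at 39% of the stretch of the path in which the bonds change. Both hydrogens are worth looking at in that place: 39% into the stretch of the path in which the bonds change, the electronic energy at B3LYP-D3(BJ)/def2-SVP in the gas phase stands at 61.1 kcal/mol above the complex of the two partners; C2-H8 is 1.26 Å long (bond order 0.62), C1-H9 is 1.52 Å long (0.28), H8-C8 is 1.54 Å long (0.33), H9-N9 is 1.16 Å long (0.61).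

How high is that? The computed path has a barrier of 61.1 kcal/mol in electronic energy above the complex of the two partners at B3LYP-D3(BJ)/def2-SVP in the gas phase. A second level on the same geometries puts it at a barrier of 70.9 kcal/mol in electronic energy above the complex of the two partners at ωB97M-V/def2-TZVP//B3LYP-D3(BJ)/def2-SVP in the gas phase. On the height, the blind forecast of 38.0 kcal/mol for the barrier in electronic energy above the complex of the two partners at B3LYP-D3(BJ)/def2-SVP in the gas phase came out 23.1 kcal/mol too low.

Is the saddle point nearer to one end? The blind forecast that the transition state would be central holds: judged by how far the bond changes have come, the transition state is central.

Do the two hydrogens travel as a pair? As for the two new bonds, along the path C1-H9 lags behind C2-H8. The same question for the bond at nitrogen finds that along the path H9-N9 lags behind C2-H8. So the forecast that H9 would move before the methyl hydrogen does not hold. Concerning H9 itself, the blind forecast that H9-N9 would change before C1-H9 along the path stays open: the calculation does not settle it. For the shape of the whole path, the forecast that the path would run in two stages does not hold: along the path the bonds change in one stage.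

What remains is the product end, where the old bonds to H8 and H9 and the two new ones can be inspected once again: 99% into the stretch of the path in which the bonds change, the electronic energy at B3LYP-D3(BJ)/def2-SVP in the gas phase stands at 28.4 kcal/mol above the complex of the two partners; C2-H8 is 1.10 Å long (bond order 0.93), C1-H9 is 1.11 Å long (0.84), H8-C8 is 2.03 Å long (0.03), H9-N9 is 1.73 Å long (0.08).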